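Start with the drawing of the step, because the groups can be read straight off it: `N#C[C:6]1=[CH:2]CC[CH:9]=[CH:1]1.C[C:3]#[C:8]C#N>>C[C:3]1=[C:8](C#N)[C@H:9]2CC[C@@H:2]1[C:6](C#N)=[CH:1]2`. In the six-membered ring of `N#C[C:6]1=[CH:2]CC[CH:9]=[CH:1]1`, a cyano group sits on C6. C6 is bonded to C2, and it is also bonded to C1, which carries only hydrogen and leads on to C9. C2 and C9 are the two ends of the diene unit, and two methylene groups link them on the far side of the ring. In `C[C:3]#[C:8]C#N`, C3 carries a methyl group and C8 carries a cyano group.

The product tells us how the pieces are joined. C2-C3 forms, which puts the methyl-bearing carbon on the diene end that lies next to the ring carbon with the cyano group. C9-C8 forms at the other end, which brings the alkyne's cyano-bearing carbon to C9. C3-C8 drops to a double bond, C2-C6 and C1-C9 each drop to a single bond, and C6-C1 rises to a double bond. At the saddle point the reacting atoms form a ring of six atoms.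

The step drawn here, read from left to right, is a Diels-Alder reaction with an alkyne as the dienophile.

A synthetic chemist who meets a barrier wants to know which level stands behind it. Here the saddle point and the minima on both sides were optimised at B3LYP-D3(BJ)/def2-SVP, and each other level is a single point on those same structures. So the questions are plain. How high is the barrier? How far does the number differ from one level to another? And what happens to the reaction energy?

Unless something else is named, barriers are counted from the separated molecules and given in electronic energy, in the gas phase, at B3LYP-D3(BJ)/def2-SVP.

Begin with the shifts, taking the two levels that share their functional's name with the geometry's level. For the first of these, set against B3LYP-D3(BJ)/def2-SVP, B3LYP/6-31G(d)//B3LYP-D3(BJ)/def2-SVP raises the barrier, counted from the separated molecules, by 9.2 kcal/mol (this shift includes the effect of dropping the dispersion correction); both barriers are in electronic energy in the gas phase. For the second, set against B3LYP-D3(BJ)/def2-SVP, B3LYP-D3(BJ)/def2-TZVP//B3LYP-D3(BJ)/def2-SVP raises the barrier, counted from the separated molecules, by 2.6 kcal/mol; both barriers are in electronic energy in the gas phase. The next pair shares one name and differs in basis set. For one of the pair, set against B3LYP-D3(BJ)/def2-SVP, M06-2X/6-311+G(d,p)//B3LYP-D3(BJ)/def2-SVP raises the barrier, counted from the separated molecules, by 4.7 kcal/mol; both barriers are in electronic energy in the gas phase. For the other, set against B3LYP-D3(BJ)/def2-SVP, M06-2X/def2-TZVP//B3LYP-D3(BJ)/def2-SVP raises the barrier, counted from the separated molecules, by 6.3 kcal/mol; both barriers are in electronic energy in the gas phase. The last level has a name of its own and keeps the basis set of the geometry's level. There, set against B3LYP-D3(BJ)/def2-SVP, ωB97X-D/def2-SVP//B3LYP-D3(BJ)/def2-SVP raises the barrier, counted from the separated molecules, by 5.1 kcal/mol; both barriers are in electronic energy in the gas phase.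

Now the barriers themselves, with the geometry's level at the head and the rest in the same order. Keeping the structures of the saddle point and of the minima on both sides as B3LYP-D3(BJ)/def2-SVP gave them, the barrier in electronic energy above the separated molecules in the gas phase is 15.9 kcal/mol at B3LYP-D3(BJ)/def2-SVP, 25.1 kcal/mol at B3LYP/6-31G(d), 18.5 kcal/mol at B3LYP-D3(BJ)/def2-TZVP, 20.6 kcal/mol at M06-2X/6-311+G(d,p), 22.2 kcal/mol at M06-2X/def2-TZVP and 21.0 kcal/mol at ωB97X-D/def2-SVP.

That leaves the far end of the path, the product `CC1=C(C#N)[C@@H]2C=C(C#N)[C@H]1CC2` set against the two starting molecules. The geometry's own level gives a reaction energy that comes to -51.7 kcal/mol in electronic energy between the separate, relaxed molecules of the two sides at B3LYP-D3(BJ)/def2-SVP in the gas phase. Its two namesakes give a reaction energy that comes to -42.5 kcal/mol in electronic energy between the separate, relaxed molecules of the two sides at B3LYP/6-31G(d)//B3LYP-D3(BJ)/def2-SVP in the gas phase and a reaction energy that comes to -45.4 kcal/mol in electronic energy between the separate, relaxed molecules of the two sides at B3LYP-D3(BJ)/def2-TZVP//B3LYP-D3(BJ)/def2-SVP in the gas phase. The pair with the shared name gives a reaction energy that comes to -51.2 kcal/mol in electronic energy between the separate, relaxed molecules of the two sides at M06-2X/6-311+G(d,p)//B3LYP-D3(BJ)/def2-SVP in the gas phase and a reaction energy that comes to -48.8 kcal/mol in electronic energy between the separate, relaxed molecules of the two sides at M06-2X/def2-TZVP//B3LYP-D3(BJ)/def2-SVP in the gas phase. The last level gives a reaction energy that comes to -57.8 kcal/mol in electronic energy between the separate, relaxed molecules of the two sides at ωB97X-D/def2-SVP//B3LYP-D3(BJ)/def2-SVP in the gas phase.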